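`C[Si](C)(C)[C:2](=[CH2:8])[CH-:6][N+:3](C)=[CH2:4]>>C[Si](C)(C)[C:2]1=[CH:6][N:3](C)[CH2:4][CH2:8]1`

`CC(C)(C)O[C:2](=[CH2:8])[CH-:6][N+:3](C)=[CH2:4]>>CC(C)(C)O[C:2]1=[CH:6][N:3](C)[CH2:4][CH2:8]1`

Taken from left to right as drawn, the one reaction is a 1,5-electrocyclisation of a C-vinyl azomethine ylide and so is the other.

The trimethylsilyl member and the tert-butoxy member share one open chain of atoms on the left-hand side, linked in the order C8, C2, C6, N3, C4. In this chain, C8 is a methylene end double-bonded to C2. C6 carries one hydrogen and a formal negative charge, N3 carries a methyl group and a formal positive charge, and C4 is a methylene end double-bonded to N3. The right-hand side of each reaction is a neutral five-membered ring with one nitrogen atom in it. C4-C8 forms and closes this ring. C2-C8 drops to a single bond, N3-C4 drops to a single bond, and C6-C2 rises to a double bond. The formal charges on C6 and N3 are gone. The one group that is changed stands on C2 on both sides of each reaction: a trimethylsilyl group, bonded through silicon, in the trimethylsilyl member, and a tert-butoxy group, bonded through oxygen, in the tert-butoxy member. C2 is itself an atom whose bonds change, and it is the neighbour of C8, one end of the new bond.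

Which member has the lower, that is the more negative, reaction energy is said only for differences above 1.0 kcal/mol; one definition serves both members: right-hand side less left-hand side, taken between the reactant and the product, each at its lowest located minimum; in the solvent model no structure is relaxed again: reactants and products stand as optimised in the gas phase; the four reaction energies are electronic energies, computed at B3LYP-D3(BJ)/def2-SVP.

In the gas phase the reaction energy of the trimethylsilyl member is -42.4 kcal/mol and that of the tert-butoxy member -35.6 kcal/mol; the two differ by 6.8 kcal/mol, with the trimethylsilyl member the lower.

The trimethylsilyl member's reaction energy in a conductor-like polarizable continuum model of toluene amounts to -41.1 kcal/mol, the tert-butoxy member's to -34.6 kcal/mol; the trimethylsilyl member's reaction energy is the lower of the two, by 6.5 kcal/mol.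

The difference, the tert-butoxy member's reaction energy less the trimethylsilyl member's, is itself a reaction energy: that of a formal exchange, the tert-butoxy member's reaction run forwards and the trimethylsilyl member's run backwards.

Between the gas phase and the conductor-like model of toluene the shifts in reaction energy are +1.3 kcal/mol for the trimethylsilyl member, +1.0 kcal/mol for the tert-butoxy member; the difference reads +6.8 kcal/mol in the gas phase and +6.5 kcal/mol in the conductor-like model of toluene and so changes by 0.3 kcal/mol.

From 78 reactions of this class 122 pairs were formed and counted: by size, reaction energies shift by 0.9 kcal/mol in the median and differences change by 0.4 kcal/mol; eight in ten differences change by no more than 0.7 kcal/mol; a lower member is named in the gas phase in 107 pairs; in the conductor-like model of toluene that member stays lower in 100, gives way in none, and the call is too close in 7; that count includes this pair.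

If the pair is a new one of this class, estimate the difference in the conductor-like model of toluene by the one in the gas phase; eight times out of ten the two lie within 0.7 kcal/mol; the lower member stays the lower in 100 of 107 pairs that can be ranked; for a single reaction energy the median shift is 0.9 kcal/mol, two times the difference's 0.4 kcal/mol or more; what is measured is the change of medium, not the error of the continuum model.

The rule, applied to this pair, misses by 0.3 kcal/mol, within the 0.7 kcal/mol allowed; the ranking is the same both times: the trimethylsilyl member lies lower in the gas phase and in the conductor-like model of toluene.

How often such an estimate holds was counted on some computed cases of the class; for further cases it may hold less often.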